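`O=[N+]([O-])/[CH:1]=[CH:6]/[CH:9]=[CH2:3].C[C:8](C(=O)C(F)(F)F)=[CH2:5]`

The ring in which the bonds change holds six reacting atoms at the saddle point, C1, C6, C9, C3, C8 and C5, and these atoms come from the two molecules of this step: `O=[N+]([O-])/[CH:1]=[CH:6]/[CH:9]=[CH2:3].C[C:8](C(=O)C(F)(F)F)=[CH2:5]>>C[C@@:8]1(C(=O)C(F)(F)F)[CH2:3][CH:9]=[CH:6][C@H:1]([N+](=O)[O-])[CH2:5]1`. As drawn, from left to right, this step is a Diels-Alder reaction.

The structures show what has to happen. In `O=[N+]([O-])/[CH:1]=[CH:6]/[CH:9]=[CH2:3]`, C1 carries the nitro group and C3 is a methylene end. In `C[C:8](C(=O)C(F)(F)F)=[CH2:5]`, C8 carries a methyl group and the trifluoroacetyl group, and C5 is the other methylene end. Two bonds form, C3-C8 and C1-C5. C9-C6 rises to a double bond, while C6-C1, C3-C9 and C8-C5 each drop to a single bond. The product `C[C@@:8]1(C(=O)C(F)(F)F)[CH2:3][CH:9]=[CH:6][C@H:1]([N+](=O)[O-])[CH2:5]1` is, as drawn, a ring of six carbon atoms with its one double bond between C9 and C6, the nitro group on C1 and both substituents of C8 still in place.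

The saddle point and the minima on both sides were optimised at B3LYP-D3(BJ)/def2-SVP, and every other level named here is a single point on those geometries. The saddle point is endo, with the trifluoroacetyl group as the reference group, and s-cis, with the oxygen of the carbonyl group on C8 on the same side of its bond to C8 as the double bond C8-C5. How high is the barrier of this one saddle point? How far does that number differ from level to level, and what does the dispersion term contribute?

The level is B3LYP-D3(BJ)/def2-SVP in the gas phase, the energies are given in electronic energy and a barrier is counted from the separated molecules, unless something else is named. The starting point is a barrier of 9.1 kcal/mol at B3LYP-D3(BJ)/def2-SVP in the gas phase, in electronic energy, above the separated molecules. The first single point brings a barrier of 20.6 kcal/mol at B3LYP/def2-SVP//B3LYP-D3(BJ)/def2-SVP in the gas phase, in electronic energy, above the separated molecules. The next one brings a barrier of 12.1 kcal/mol at PBE0-D3(BJ)/def2-TZVP//B3LYP-D3(BJ)/def2-SVP in the gas phase, in electronic energy, above the separated molecules. The remaining two single points bring a barrier of 12.8 kcal/mol at ωB97X-D/def2-SVP//B3LYP-D3(BJ)/def2-SVP in the gas phase, in electronic energy, above the separated molecules and a barrier of 18.1 kcal/mol at ωB97X-D/def2-TZVP//B3LYP-D3(BJ)/def2-SVP in the gas phase, in electronic energy, above the separated molecules.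

Now the other end of the path, where the ring of the product is closed. The geometry's own level yields a -40.8 kcal/mol reaction energy at B3LYP-D3(BJ)/def2-SVP in the gas phase, in electronic energy, between the separate, relaxed molecules of the two sides. The single points, in the same sequence, yield a -30.5 kcal/mol reaction energy at B3LYP/def2-SVP//B3LYP-D3(BJ)/def2-SVP in the gas phase, in electronic energy, between the separate, relaxed molecules of the two sides and then a -43.0 kcal/mol reaction energy at PBE0-D3(BJ)/def2-TZVP//B3LYP-D3(BJ)/def2-SVP in the gas phase, in electronic energy, between the separate, relaxed molecules of the two sides. The final pair consists of a -49.6 kcal/mol reaction energy at ωB97X-D/def2-SVP//B3LYP-D3(BJ)/def2-SVP in the gas phase, in electronic energy, between the separate, relaxed molecules of the two sides and a -40.9 kcal/mol reaction energy at ωB97X-D/def2-TZVP//B3LYP-D3(BJ)/def2-SVP in the gas phase, in electronic energy, between the separate, relaxed molecules of the two sides.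

What separates these barriers, level by level? The dispersion term has an entry of its own: at B3LYP-D3(BJ)/def2-SVP, in electronic energy, the D3(BJ) dispersion term lowers the barrier, counted from the separated molecules, by 11.5 kcal/mol. The other three shifts are counted against the geometry's own level, in the same sequence as the barriers. For the first of them, going from B3LYP-D3(BJ)/def2-SVP to PBE0-D3(BJ)/def2-TZVP//B3LYP-D3(BJ)/def2-SVP, in electronic energy in the gas phase, raises the barrier, counted from the separated molecules, by 3.0 kcal/mol. For the second, going from B3LYP-D3(BJ)/def2-SVP to ωB97X-D/def2-SVP//B3LYP-D3(BJ)/def2-SVP, in electronic energy in the gas phase, raises the barrier, counted from the separated molecules, by 3.7 kcal/mol. Finally, going from B3LYP-D3(BJ)/def2-SVP to ωB97X-D/def2-TZVP//B3LYP-D3(BJ)/def2-SVP, in electronic energy in the gas phase, raises the barrier, counted from the separated molecules, by 9.0 kcal/mol.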